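Let us start with what is drawn on the board. The reactant is `[H]/N=C/C(N)C(C)N`, and with the labels on the reacting atoms it is `[H]/[N:8]=[CH:1]/C(N)[CH:6](C)[NH2:5]`. C1 is the carbon of an imine group, doubly bonded to N8, and it carries one hydrogen of its own. C6 is a saturated carbon bearing a methyl group, the hydrogen H6 and the amine nitrogen N5, which holds H5. Between C1 and C6 sits one further carbon with an amino group that takes no part. The product is `[H]/[N:5]=[C:6](\C)C(N)[CH2:1][NH2:8]`. Reading one drawing against the other, two bonds form, C1-H6 and N8-H5, and two bonds break, C6-H6 and N5-H5. C6-N5 rises to a double bond. C1-N8 drops to a single bond. The imine moves from one end of the chain to the other, and the reacting atoms form a ring of six atoms at the transition state.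

What would one expect from the structures alone? The forecaster pictured H6 crossing between two carbons separated by a single atom and expected that cramped shift to cost a lot of energy. It reasoned that two hydrogen motions need to be coordinated with no solvent or base to help, so the barrier should be high. On the sequence, the forecaster argued that H5 should move across to N8 ahead of the other hydrogen. It thought that C6 would then become more hydridic as N5 gives up its proton, and that H6 would slide over to C1 afterwards. The forecaster concluded that there would be a single transition state but two recognisable stages on the path. The forecaster judged the reorganisation of the heavy atoms to be almost symmetric and the energy change to be small, so the transition state should lie midway.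

Now we walk the path itself, and we need our conventions on the board: unless something else is named, an energy here is an electronic energy at B3LYP-D3(BJ)/def2-SVP in the gas phase, and a barrier is counted from the minimum at the reactant end of the path. For the bonds, the bond orders are of Wiberg's kind, in the IAO basis and the charges are IAO charges.

We stop on the way up and look at the two hydrogens, each between its old partner and its new one: 28% into the stretch of the path in which the bonds change, the electronic energy at B3LYP-D3(BJ)/def2-SVP in the gas phase stands at 41.5 kcal/mol above the minimum at the reactant end of the path; C1-H6 is 1.64 Å long (bond order 0.20), N8-H5 is 1.77 Å long (0.12), C6-H6 is 1.38 Å long (0.64), N5-H5 is 1.04 Å long (0.79).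

Where is the top of the climb? The transition state comes at 46% of the stretch of the path in which the bonds change. On that location, the blind forecast that the transition state would be central holds: judged by how far the bond changes have come, the transition state is central.

Next we ask which hydrogen goes when. For the carbon-bound one, C6-H6 reaches half of its change at 37% of the stretch of the path in which the bonds change, and C1-H6 reaches half of its change at 42% of that stretch. For the nitrogen-bound one, N5-H5 reaches half of its change at 71% of that stretch, and N8-H5 reaches half of its change at 71% of that stretch. Turning to the sequence: the blind forecast that N5-H5 would change before C1-H6 along the path does not hold: along the path N5-H5 lags behind C1-H6. The forecast that the path would run in two stages does not hold: the path runs in one stage.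

We move to the product end and look at the same four contacts once again: 98% into the stretch of the path in which the bonds change, the electronic energy at B3LYP-D3(BJ)/def2-SVP in the gas phase stands at 8.4 kcal/mol above the minimum at the reactant end of the path; C1-H6 is 1.12 Å long (bond order 0.92), N8-H5 is 1.03 Å long (0.81), C6-H6 is 2.20 Å long (0.01), N5-H5 is 1.74 Å long (0.11).

How high is the top? The path has a barrier in electronic energy above the minimum at the reactant end of the path at B3LYP-D3(BJ)/def2-SVP in the gas phase that comes to 52.5 kcal/mol. A single-point energy on the same geometries gives a barrier in electronic energy above the minimum at the reactant end of the path at ωB97M-V/def2-TZVP//B3LYP-D3(BJ)/def2-SVP in the gas phase that comes to 58.5 kcal/mol. As for the height, the blind forecast of 45.0 kcal/mol for the barrier in electronic energy above the minimum at the reactant end of the path at B3LYP-D3(BJ)/def2-SVP in the gas phase lies 7.5 kcal/mol under the calculated value.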